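You have four bonds to watch in `F[c:6]1nc[cH:1][n:2][n:4]1.COc1cccc(C[C:8]#[CH:9])c1>>COc1cccc(C[c:8]2[cH:1]cn[c:6](F)[cH:9]2)c1.[N:2]#[N:4]`: C6-C9 and C1-C8 form, C6-N4 and N2-C1 break. What do the structures show you? The six-membered ring of `F[c:6]1nc[cH:1][n:2][n:4]1` carries fluorine on C6, and N4 and N2 are bonded to each other in it, N4 to C6 and N2 to C1. The partner `[CH:9]#[C:8]Cc1cccc(OC)c1` brings C8 and C9, and C8 bears the methylene group that links it to the methoxyphenyl ring. Out come `COc1cccc(Cc2ccnc(F)c2)c1`, with its six-membered ring, and `N#N`.

How high is the barrier to this change? And when you say "the barrier", which number do you mean? Keep both questions open for now.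

As drawn, from left to right, this step is a Diels-Alder reaction of a triazine or pyridazine with an alkyne in which dinitrogen leaves in the same kinetic step. From the saddle point the path followed at this level leads down to the aromatic ring and dinitrogen; at the bicyclic adduct's geometry, far below the saddle point, it crosses a nearly flat shelf, falling only a little, without stopping at a minimum: on this path cycloaddition and loss of dinitrogen are one step.

Let us fix the convention: the level is ωB97M-V/def2-TZVP//B3LYP-D3(BJ)/def2-SVP in the gas phase, the energies are given in electronic energy and a barrier is counted from the separated molecules, unless something else is named. How high, then? The calculation gives a barrier that comes to 20.2 kcal/mol in electronic energy above the separated molecules at ωB97M-V/def2-TZVP//B3LYP-D3(BJ)/def2-SVP in the gas phase. Start from that number.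

What happens when you put zero-point energy in? You arrive at a barrier that comes to 21.1 kcal/mol in electronic energy with zero-point energy above the separated molecules at ωB97M-V/def2-TZVP//B3LYP-D3(BJ)/def2-SVP in the gas phase. Enthalpy is next, and there you read a barrier that comes to 20.4 kcal/mol in enthalpy above the separated molecules at ωB97M-V/def2-TZVP//B3LYP-D3(BJ)/def2-SVP in the gas phase. Now free energy. With the harmonic treatment you land at a barrier that comes to 35.0 kcal/mol in free energy (harmonic, 1 atm) above the separated molecules at ωB97M-V/def2-TZVP//B3LYP-D3(BJ)/def2-SVP in the gas phase. Seen from the level of the geometries, going from electronic energy to free energy (harmonic, 1 atm) at B3LYP-D3(BJ)/def2-SVP in the gas phase raises the barrier, counted from the separated molecules, by 14.8 kcal/mol. Does the treatment of the low modes matter? After Grimme, the value is a barrier that comes to 35.7 kcal/mol in free energy (low modes after Grimme, 1 atm) above the separated molecules at ωB97M-V/def2-TZVP//B3LYP-D3(BJ)/def2-SVP in the gas phase.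

The standard state of a free energy for dissolved species is the fixed reference concentration at which each of them is counted. On that footing the harmonic treatment stands at a barrier that comes to 33.1 kcal/mol in free energy (harmonic, 1 M) above the separated molecules at ωB97M-V/def2-TZVP//B3LYP-D3(BJ)/def2-SVP in the gas phase. The low-mode treatment stands at a barrier that comes to 33.8 kcal/mol in free energy (low modes after Grimme, 1 M) above the separated molecules at ωB97M-V/def2-TZVP//B3LYP-D3(BJ)/def2-SVP in the gas phase.

What about other levels? Keep the same geometries and look across them: with the saddle point and the minima on both sides kept as optimised at B3LYP-D3(BJ)/def2-SVP, the barrier in electronic energy above the separated molecules in the gas phase comes to 16.1 kcal/mol at B3LYP-D3(BJ)/def2-SVP, 14.5 kcal/mol at B3LYP-D3(BJ)/6-31G(d), 16.5 kcal/mol at M06-2X/6-31G(d), 13.1 kcal/mol at PBE0-D3(BJ)/def2-SVP and 20.2 kcal/mol at ωB97M-V/def2-TZVP. How far does each stand from the level of the geometries? Start with the same functional and another basis set: with B3LYP-D3(BJ)/def2-SVP as the reference, B3LYP-D3(BJ)/6-31G(d)//B3LYP-D3(BJ)/def2-SVP gives a barrier, counted from the separated molecules, that is 1.6 kcal/mol lower, in electronic energy in the gas phase. Now a change of functional and basis set together: with B3LYP-D3(BJ)/def2-SVP as the reference, M06-2X/6-31G(d)//B3LYP-D3(BJ)/def2-SVP moves the barrier, counted from the separated molecules, by no more than 0.4 kcal/mol, in electronic energy in the gas phase: the two values count as about the same. Then a change of functional alone: with B3LYP-D3(BJ)/def2-SVP as the reference, PBE0-D3(BJ)/def2-SVP//B3LYP-D3(BJ)/def2-SVP gives a barrier, counted from the separated molecules, that is 3.0 kcal/mol lower, in electronic energy in the gas phase.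

Does a surrounding continuum move the number? You have two solvents here, with two models each. For the first solvent, at B3LYP-D3(BJ)/def2-SVP, in electronic energy, a conductor-like polarizable continuum model of acetonitrile in place of the gas phase raises the barrier, counted from the separated molecules, by 1.7 kcal/mol. Its second model says that at B3LYP-D3(BJ)/def2-SVP, in electronic energy, the SMD (solvation model based on density) continuum model of acetonitrile in place of the gas phase raises the barrier, counted from the separated molecules, by 3.0 kcal/mol. In the other solvent, at B3LYP-D3(BJ)/def2-SVP, in electronic energy, a conductor-like polarizable continuum model of toluene in place of the gas phase moves the barrier, counted from the separated molecules, by 1.0 kcal/mol: the two values count as about the same. Its second model says that at B3LYP-D3(BJ)/def2-SVP, in electronic energy, the SMD (solvation model based on density) continuum model of toluene in place of the gas phase raises the barrier, counted from the separated molecules, by 2.8 kcal/mol.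

Where does all this lead? The step has a -91.1 kcal/mol reaction energy in electronic energy between the minima at the two ends of the path at B3LYP-D3(BJ)/def2-SVP in the gas phase. The path has a -95.0 kcal/mol reaction energy in electronic energy between the minima at the two ends of the path at ωB97M-V/def2-TZVP//B3LYP-D3(BJ)/def2-SVP in the gas phase.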